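`CC(=O)[N-:3]/[N+:5](C)=[N:2]/C.C[C:7]#[C:6]C(F)(F)F`

An acetyl group stands on N3 of the first reactant, `C/[N:2]=[N+:5](\C)[N-:3]C(C)=O`, so the carbonyl carbon of that group is the direct neighbour of this nitrogen. N3 carries the formal negative charge and is bonded to N5, which carries the formal positive charge and a methyl group. N5 is joined by a double bond to N2, and N2 bears a methyl group of its own. The three nitrogens make up an open chain, with the acetyl group at one terminus, a methyl group at the other and a third substituent, also a methyl group, on the central atom. The second reactant, `C[C:7]#[C:6]C(F)(F)F`, is a chain of four carbons with a triple bond between C6 and C7. C6 bears a trifluoromethyl group and C7 bears a methyl group, and neither carbon of the triple bond carries a hydrogen.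

The reaction joins the two termini of the nitrogen chain to the two carbons of the triple bond: N2-C6 forms between the methyl-bearing nitrogen and the trifluoromethyl-bearing carbon, and N3-C7 forms between the acetyl-bearing nitrogen and the methyl-bearing carbon. N2-N5 drops to a single bond, and C6-C7 goes from a triple to a double bond. As drawn, no bond breaks. The product, `CC(=O)[N:3]1[C:7](C)=[C:6](C(F)(F)F)[N:2](C)[N:5]1C`, is a ring of five atoms with three adjacent nitrogens and two carbons, running N3, N5, N2, C6, C7, and it is drawn with no formal charges. Each ring atom carries one substituent, on the atom that bore it in the reactants: the acetyl group on N3, methyl groups on N5 and N2, the trifluoromethyl group on C6 and a methyl group on C7. The double bond of the ring lies between the two carbons.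

For this reaction's class there is a card, counted over 36 reactions that we computed ourselves; as drawn, each is a 1,3-dipolar cycloaddition of an azimine to an alkyne, and each has a path that joins its two ends; all of them pair an azimine with an internal alkyne or ethyne. At ωB97M-V/def2-TZVP//B3LYP-D3(BJ)/def2-SVP in the gas phase, all energies are electronic; a barrier counts from the separated molecules. The card's median barrier is 13.7 kcal/mol, and eight of ten of its barriers lie between 8.0 kcal/mol and 21.5 kcal/mol. As an estimate for a member left out, the median of the others has a mean absolute error of 3.5 kcal/mol; for 53% of the members it lies within two kcal/mol. Left out in its turn, this reaction is given 13.8 kcal/mol. The barrier from the calculation itself is 7.0 kcal/mol. Among the card's barriers this one lies under the lower end of the span that holds eight of ten. At 6.8 kcal/mol too high, the estimate's miss is larger than the card's mean error of 3.5 kcal/mol. At the saddle point, for N2-C6 eight of ten of the card's reactions have 2.08 Å to 2.20 Å, the card estimates 2.15 Å, and the calculation gives 2.17 Å; for N3-C7 eight of ten of the card's reactions have 2.12 Å to 2.22 Å, the card estimates 2.19 Å, and the calculation gives 2.20 Å. The saddle point is early, judged by how far the bond changes have come.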